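The reaction to read is `O=C1CC[N+:3](=[CH2:1])[N-:2]1.C[CH:8]=[CH2:6]>>C[C@@H:8]1[CH2:1][N:3]2CCC(=O)[N:2]2[CH2:6]1`. On the left stands a five-membered ring that holds two adjacent nitrogens, a carbonyl group and two methylene groups. N2 bears the negative formal charge and is bonded directly to the carbonyl carbon. N3 bears the positive formal charge, is bonded to a ring methylene group and carries C1, a methylene group outside the ring, through a double bond. The alkene `[CH2:6]=[CH:8]C` has the methyl group on C8, and C6 is its methylene end.

As drawn, from left to right, this step is a 1,3-dipolar cycloaddition of an azomethine imine to an alkene.

Two bonds form, C1-C8 and N2-C6. As drawn, the carbon with the methyl group is joined to C1, and the methylene end is joined to N2, the nitrogen next to the carbonyl group. C1-N3 drops to a single bond, and C8-C6 drops to a single bond. A new ring closes that shares both nitrogens with the old one, and the drawn product is `C[C@@H:8]1[CH2:1][N:3]2CCC(=O)[N:2]2[CH2:6]1`. In it the carbonyl group stays on N2 and the methyl group stays on C8.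

Unless the sentence names something else, read every energy as electronic energy at B3LYP-D3(BJ)/def2-SVP in the gas phase and every barrier as measured from the complex of the two partners. Bond orders are Wiberg bond orders in the IAO basis and charges are IAO charges. How far apart do C1 and C8 stand, and N2 and C6, at a point close to the start of the stretch in which the bonds change? Once 2% of the stretch of the path in which the bonds change lies behind, the electronic energy at B3LYP-D3(BJ)/def2-SVP in the gas phase has come to 5.8 kcal/mol above the complex of the two partners; C1-C8 measures 2.78 Å (bond order 0.05), N2-C6 measures 2.66 Å (0.05).

This path runs through the exo transition state. Where does it lie? The transition state comes at 45% of the stretch of the path in which the bonds change.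

How high does the transition state stand? The path carries a 14.3 kcal/mol barrier in electronic energy above the complex of the two partners at B3LYP-D3(BJ)/def2-SVP in the gas phase. Beside it the calculation places a 17.0 kcal/mol barrier in electronic energy above the complex of the two partners at ωB97M-V/def2-TZVP//B3LYP-D3(BJ)/def2-SVP in the gas phase.

How far have the two forming bonds come at the transition state, judged by bond order? The two forming bonds have made 35% of their change in bond order at the transition state, on average: by that measure (under 40% early, over 60% late) it is early; where it lies on the way, in per cent of the stretch, is another measure. Along the path the bonds change in one stage.

Now look again at C1 and C8, and at N2 and C6. What do the two forming bonds measure at a point beyond the transition state? Once 73% of the stretch of the path in which the bonds change lies behind, the electronic energy at B3LYP-D3(BJ)/def2-SVP in the gas phase has come to 0.2 kcal/mol above the complex of the two partners; C1-C8 measures 1.74 Å (bond order 0.84), N2-C6 measures 1.98 Å (0.66).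

The point at 73% of that stretch is not the path's end: its energy stands 35.2 kcal/mol above the minimum at the product end of the path. The calculation gives a reaction energy of -35.0 kcal/mol in electronic energy between the minima at the two ends of the path at B3LYP-D3(BJ)/def2-SVP in the gas phase.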